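Question: for the ring opening `C[C:9]1(C)[C:8](=O)C[C:6]1(C)[OH:3]>>C[C:9](C)=[C:6](C)C[C:8](=O)[OH:3]`, what would a reader of the structures alone foresee for the saddle point and the barrier, and what does the calculation give?

The forecaster thought at once of a hydroxyl oxygen walking over a small ring to the carbonyl carbon while the ring opens. Before retelling the rest, here is what the drawing itself shows. The reactant `C[C:9]1(C)[C:8](=O)C[C:6]1(C)[OH:3]` is a ring of four carbons. C6 bears the hydroxyl oxygen O3 and a methyl group, C9 bears two methyl groups, and C8 is the carbonyl carbon. C9 is bonded to both C6 and C8, and a methylene group closes the ring on the other side. In the product `C[C:9](C)=[C:6](C)C[C:8](=O)[OH:3]` the ring is gone. C8-C9 breaks, C6-O3 breaks, C8-O3 forms, and C6-C9 rises to a double bond. The result is an open chain with a carboxylic acid group at C8 and an alkene with four carbon substituents. The four reacting atoms O3, C6, C9 and C8 make up a ring of four at the transition state.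

The forecaster reasoned that the product should lie well below the reactant, since a small ring opens, a ketone becomes an acid and the new alkene would be heavily alkylated. It reasoned that the three methyl groups would stabilise the charge or radical character developing at C6 and C9, which should bring the barrier down. It thought the electrophilic carbonyl carbon was what would make the oxygen transfer feasible at all. Against this, the forecaster argued that the oxygen would have to bridge two carbons of a tiny ring, so the transition state was expected to be cramped. A neutral rearrangement with two bonds breaking was therefore expected to cost a good deal, eased by ring opening and the methyl groups. On the position, the forecaster reasoned that so favourable a reaction should not have a late transition state, while the distortion needed to bring O3 over C8 would push it toward the middle. Both breaking bonds were expected to be clearly stretched, and the forecaster pictured C8-C9 as the longer of the two.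

Now the geometry. The saddle point shows lengths of 1.76 Å for C8-C9 and 2.07 Å for C6-O3 and 1.69 Å for C8-O3 at the transition state. The guess that C8-C9 would be the longer of the two breaking bonds does not hold. For what follows on bonding, the charges are IAO charges and the bond orders are of Wiberg's kind, in the IAO basis, at B3LYP-D3(BJ)/def2-SVP on the data set's geometries. The two breaking bonds come with a bond order of 0.62 for C8-C9 at the transition state and a bond order of 0.33 for C6-O3. The new bond to oxygen has a bond order of 0.56 for C8-O3, and the future alkene bond has a bond order of 1.16 for C6-C9. On how far each breaking bond has changed: C8-C9 stands at 31% of its change in bond order, and C6-O3 stands at 65% of its change in bond order. For the forming bond, C8-O3 stands at 51% of its change in bond order. Over all of them, on average the three forming and breaking bonds stand at 49% of their change in bond order. The charges at the oxygen and its two carbon partners are -0.59 e on O3, 0.44 e on C8 and 0.27 e on C6.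

Next the energies, with their convention: unless something else is named, an energy here is an electronic energy at B3LYP-D3/TZVP in the gas phase, and a barrier is counted from the reactant as the data set optimised it on its own. The RGD1 data set reports no path followed from this saddle point at a DFT level; it assigned the saddle point to this reaction with a trained classifier; the energies, at B3LYP-D3/TZVP, are the set's own, and the bond orders and charges are ours, at B3LYP-D3(BJ)/def2-SVP on the set's geometries. The data set lists this step in the opposite direction: the side told here as the reactant is the one that it lists as the product, and the barrier told here is counted from the data set's own energies of the saddle point and of that side. The calculation gives a 69.1 kcal/mol barrier in electronic energy at B3LYP-D3/TZVP in the gas phase (above the reactant as the data set optimised it on its own). Between the two sides it gives a reaction energy in electronic energy at B3LYP-D3/TZVP in the gas phase (between the molecules of the two sides, each as the data set optimised it on its own) that comes to -20.4 kcal/mol. For the way back it gives a reverse barrier of 89.5 kcal/mol in electronic energy at B3LYP-D3/TZVP in the gas phase (above the product as the data set optimised it on its own).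

The verdicts, item by item. On the position of the saddle point: the blind forecast that the transition state would be central holds: the transition state is central. On the carbon-carbon bond that breaks: the blind forecast of 2.05 Å for C8-C9 at the transition state is 0.29 Å longer than the calculated value. On the carbon-oxygen bond that breaks: the forecast of 1.95 Å for C6-O3 is 0.12 Å shorter than the calculated value and counts as a hit. On the height: the blind forecast of 38.0 kcal/mol for the barrier in electronic energy at B3LYP-D3/TZVP in the gas phase (above the reactant as the data set optimised it on its own) lies 31.1 kcal/mol under the calculated value.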